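`Cl[C:9]#[N+:5][O-:4].C[C@H](Br)[CH:7]=[O:3]`

A chlorine atom sits on C9 of the nitrile oxide, and a carbon bearing bromine and a methyl group stands next to C7 of the aldehyde, in the step drawn as `Cl[C:9]#[N+:5][O-:4].C[C@H](Br)[CH:7]=[O:3]>>C[C@H](Br)[C@@H:7]1[O:4][N:5]=[C:9](Cl)[O:3]1`. As drawn, from left to right, this step is a 1,3-dipolar cycloaddition of a nitrile oxide to a carbonyl group. The two reactants are the nitrile oxide `[O-:4][N+:5]#[C:9]Cl`, whose N5 carries a formal positive charge and whose O4 carries a formal negative one, and the aldehyde `C[C@H](Br)[CH:7]=[O:3]`, whose carbonyl group consists of C7 and O3. The product is `C[C@H](Br)[C@@H:7]1[O:4][N:5]=[C:9](Cl)[O:3]1`, a five-membered ring of two oxygen atoms, one nitrogen atom and two carbon atoms, drawn with no formal charges. Two bonds form: C9-O3 joins the nitrile oxide's carbon to the carbonyl oxygen, and O4-C7 joins its oxygen to the carbonyl carbon. The O3-C7 double bond drops to a single bond. C9-N5, a triple bond in the reactant, is drawn as a double bond in the product. C7 is a new stereocentre in the product, drawn with one defined configuration. Both reaction energies are differences between the separate, relaxed molecules of the two sides, product side less reactant side; the geometries, the harmonic frequencies and the energies all come from one level, B3LYP-D3(BJ)/def2-SVP in the gas phase; the class is one in which two molecules become one. A correction of +3.9 kcal/mol leads from this step's reaction energy of -40.0 kcal/mol in electronic energy to -36.1 kcal/mol with zero-point energy. The correction is a change in zero-point energy, the energy that every vibration keeps even at absolute zero: where two molecules join, part of their translation and rotation turns into new vibrations, which add to the product side's zero-point energy. Across all classes, over 22,029 computed steps in which two molecules become one (none larger than 28 non-hydrogen atoms), the median of the corrections is +4.5 kcal/mol and four in five fall between +3.4 kcal/mol and +5.6 kcal/mol; where no class is known, add 4.5 kcal/mol to the electronic reaction energy and keep a margin of 1.1 kcal/mol. That margin comes from the classes counted, most of them cycloadditions, and holds less often outside them. In this class by itself 73 steps are counted: a median correction of +3.8 kcal/mol, with four in five from +3.1 kcal/mol to +4.8 kcal/mol; this step lies inside that range. To estimate the reaction energy with zero-point energy of a further step of this class, add 3.8 kcal/mol to its electronic reaction energy and allow 1.0 kcal/mol (how far that range reaches from its median); what the margin covers is the correction's spread, not the error of a reaction energy. On this step the coarser rule gives -35.5 kcal/mol against -36.1 kcal/mol computed: 0.6 kcal/mol apart, inside the coarser rule's margin of 1.1 kcal/mol. With the class's median instead, -40.0 kcal/mol plus 3.8 kcal/mol makes -36.2 kcal/mol, 0.1 kcal/mol away from the computed -36.1 kcal/mol, inside the class's margin of 1.0 kcal/mol; on this step the class's rule is the closer of the two. This step's electronic reaction energy is better taken from ωB97M-V/def2-TZVP, which on the same geometries gives -49.0 kcal/mol.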